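Look first at what is drawn, and at which groups sit on the atoms that react: `N#C[C@:9]12[CH:3]=[CH:11][C@H:8]([CH2:5][CH2:7]1)[C:4](C#N)=[CH:1]2>>N#C[c:9]1[cH:3][cH:11][cH:8][c:4](C#N)[cH:1]1.[CH2:5]=[CH2:7]`. What sits on the two bridgeheads? C9 carries a cyano group, while C8 carries a hydrogen. Its neighbour C4 carries the second cyano group, on the double bond to C1. The other double bond of the cage runs from C3 to C11. A saturated two-carbon bridge, C5-C7, ties C8 to C9. The two bonds that break are C9-C7 and C8-C5, and the bridge leaves as ethylene. The step drawn here, read from left to right, is a retro-Diels-Alder loss of an alkene from a bicyclooctadiene to an arene.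

What would you expect from these structures? The forecaster reasoned that the six carbons C1, C3, C4, C8, C9 and C11 would end up as a benzene ring. It reasoned that this gain in delocalization would pull the reaction downhill and lower the barrier. The forecaster judged that trading two sigma bonds for two pi bonds would cost energy, but that the new ring would more than repay that cost. The forecaster expected both cyano groups to trim the barrier against the unsubstituted cage. A clearly exothermic reaction should result.

How high is the barrier, then? Fix the terms before any number. The setting, unless another is named: electronic energy, ωB97M-V/def2-TZVP//B3LYP-D3(BJ)/def2-SVP, the gas phase, with a barrier measured from the reactant at its lowest located minimum. The calculation gives a 34.4 kcal/mol barrier at ωB97M-V/def2-TZVP//B3LYP-D3(BJ)/def2-SVP in the gas phase, in electronic energy, above the reactant at its lowest located minimum. On the height of this barrier, the blind forecast of 37.0 kcal/mol for the barrier in electronic energy above the reactant at its lowest located minimum at ωB97M-V/def2-TZVP//B3LYP-D3(BJ)/def2-SVP in the gas phase turned out 2.6 kcal/mol too high.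

Where else can the count start? You can take the minimum at the reactant end of the path as a starting point of its own, and there you read a 34.4 kcal/mol barrier at ωB97M-V/def2-TZVP//B3LYP-D3(BJ)/def2-SVP in the gas phase, in electronic energy, above the minimum at the reactant end of the path.

Now keep the geometries and change the method. With the saddle point and the minima on both sides kept as optimised at B3LYP-D3(BJ)/def2-SVP, the barrier in electronic energy above the reactant at its lowest located minimum in the gas phase comes to 26.7 kcal/mol at B3LYP-D3(BJ)/def2-SVP, 24.5 kcal/mol at B3LYP-D3(BJ)/def2-TZVP, 32.9 kcal/mol at PBE0-D3(BJ)/def2-SVP, 34.4 kcal/mol at ωB97X-D/6-311+G(d,p) and 34.4 kcal/mol at ωB97M-V/def2-TZVP. Take the shifts one at a time. From B3LYP-D3(BJ)/def2-SVP to B3LYP-D3(BJ)/def2-TZVP//B3LYP-D3(BJ)/def2-SVP the barrier, counted from the reactant at its lowest located minimum, falls by 2.2 kcal/mol; both barriers are in electronic energy in the gas phase. Next, from B3LYP-D3(BJ)/def2-SVP to PBE0-D3(BJ)/def2-SVP//B3LYP-D3(BJ)/def2-SVP the barrier, counted from the reactant at its lowest located minimum, rises by 6.2 kcal/mol; both barriers are in electronic energy in the gas phase. Finally, from B3LYP-D3(BJ)/def2-SVP to ωB97X-D/6-311+G(d,p)//B3LYP-D3(BJ)/def2-SVP the barrier, counted from the reactant at its lowest located minimum, rises by 7.7 kcal/mol; both barriers are in electronic energy in the gas phase.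

Where does the step lead? The step shows a reaction energy of -0.4 kcal/mol at ωB97M-V/def2-TZVP//B3LYP-D3(BJ)/def2-SVP in the gas phase, in electronic energy, between the minima at the two ends of the path. It also shows a reaction energy of -6.4 kcal/mol at B3LYP-D3(BJ)/def2-SVP in the gas phase, in electronic energy, between the minima at the two ends of the path. The calculation adds a reaction energy of 2.4 kcal/mol at ωB97M-V/def2-TZVP//B3LYP-D3(BJ)/def2-SVP in the gas phase, in electronic energy, between the separate, relaxed molecules of the two sides. The blind forecast of -26.0 kcal/mol for the reaction energy in electronic energy between the separate, relaxed molecules of the two sides at ωB97M-V/def2-TZVP//B3LYP-D3(BJ)/def2-SVP in the gas phase turned out 28.4 kcal/mol too low.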